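Look at what sits around the reacting atoms on the left, in `[O:6]=[C:2]([SiH3:5])c1ccc(Cl)cc1`: C2 is a carbonyl carbon, double-bonded to O6, and it carries a silyl group through Si5 and a para-chlorophenyl ring. Now look at the right-hand side, `[SiH3:5][O:6][C:2]c1ccc(Cl)cc1`: the silyl group stands on O6, and O6 stands on C2. The step drawn here, read from left to right, is a 1,2-shift of silicon from carbon to oxygen in an acylsilane.

What is the molecule on the left? It is an acylsilane with a para-chlorobenzoyl group as its acyl part, and Si5 carries three hydrogens. The chlorine stands para to C2 on the ring. What is the molecule on the right? It is a silyloxy carbene, and C2 is its carbene carbon, drawn with no formal charge.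

Which bond is new on the product side? Si5-O6 forms, joining silicon to the oxygen of the former carbonyl group. Which bond is gone? Si5-C2 breaks, and this is the bond between silicon and the carbonyl carbon. What becomes of the carbon-oxygen double bond? In the drawing, C2-O6 drops to a single bond.

Energies, geometries and harmonic frequencies alike come from B3LYP-D3(BJ)/def2-SVP, gas phase; both reaction energies are differences between the reactant and the product, each at its lowest located minimum, product side less reactant side; the class is one in which one molecule becomes another. For this step the calculation gives a reaction energy of 32.4 kcal/mol in electronic energy and of 32.3 kcal/mol with zero-point energy: its correction is -0.1 kcal/mol. With the count of molecules unchanged no vibration is won from free motion or lost to it; each vibration holds zero-point energy even at absolute zero, and the correction comes from how stiff the vibrations are on either side. Leaving the class aside and counting all 14,077 computed steps in which one molecule becomes another, none larger than 26 non-hydrogen atoms, the corrections have their median at 0.0 kcal/mol; -0.9 kcal/mol to +1.8 kcal/mol holds four in five; a step of an unknown class can go by its electronic reaction energy alone, give or take 1.8 kcal/mol. Among 105 counted steps of this class the median correction is -0.7 kcal/mol; -0.9 kcal/mol to -0.3 kcal/mol holds four in five; this step lies over that range. The reaction energy with zero-point energy of a further step of this class is estimated by its electronic reaction energy less 0.7 kcal/mol, the margin being 0.4 kcal/mol, that range's farthest reach from its median; a margin here is on the correction alone, not on the reaction energy's own accuracy. Worked on this step, the rule by the count of molecules keeps 32.4 kcal/mol; computed: 32.3 kcal/mol; 0.1 kcal/mol apart, inside the count's margin of 1.8 kcal/mol. By the class's rule the estimate is 32.4 kcal/mol less 0.7 kcal/mol, or 31.7 kcal/mol: a gap of 0.6 kcal/mol to the computed 32.3 kcal/mol, outside that rule's margin of 0.4 kcal/mol; the nearer estimate is the coarser one.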